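`CC[C-:1]([CH:8]=[CH2:9])[N+:3]#[C:2]C`

Let us begin with what is drawn on the board. C1 carries the formal negative charge, and on it sit an ethyl group and a vinyl group, whose two carbons are C8 and C9, with C9 as the methylene end. C1 is also bonded to N3, which holds the formal positive charge. N3 has a triple bond to C2, and C2 bears a methyl group. Written out, the step is `CC[C-:1]([CH:8]=[CH2:9])[N+:3]#[C:2]C>>CC[C:1]1=[CH:8][CH2:9][C:2](C)=[N:3]1`.

As drawn, from left to right, this step is a 1,5-electrocyclisation of a C-vinyl nitrile ylide.

Now we read the two sides against each other. C2-C9 forms. C1-C8 rises to a double bond, C8-C9 drops to a single bond, and C2-N3 drops to a double bond. The ethyl group stays where it was, and so does the methyl group. The product is a five-membered ring with one nitrogen in it.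

How high is the saddle point on the way to that ring? And with one saddle point in hand, how many numbers can the words "the barrier" stand for? We need a convention before we write down any energy. What follows is electronic energy at ωB97M-V/def2-TZVP on geometries from B3LYP-D3(BJ)/def2-SVP in the gas phase wherever nothing else is named, with each barrier counted from the reactant at its lowest located minimum. For this step the calculation finds a barrier in electronic energy above the reactant at its lowest located minimum at ωB97M-V/def2-TZVP//B3LYP-D3(BJ)/def2-SVP in the gas phase that comes to 10.4 kcal/mol.

Now let us leave every structure as it stands and change only the method. How does the number respond? With the saddle point and the minima on both sides kept as optimised at B3LYP-D3(BJ)/def2-SVP, the barrier in electronic energy above the reactant at its lowest located minimum in the gas phase comes to 13.2 kcal/mol at B3LYP-D3(BJ)/def2-SVP, 12.1 kcal/mol at B3LYP-D3(BJ)/6-31G(d), 13.1 kcal/mol at M06-2X/6-31G(d), 11.4 kcal/mol at PBE0-D3(BJ)/def2-TZVP and 10.4 kcal/mol at ωB97M-V/def2-TZVP. We can also set each of these against the level that produced the geometries, one at a time. Going from B3LYP-D3(BJ)/def2-SVP to B3LYP-D3(BJ)/6-31G(d)//B3LYP-D3(BJ)/def2-SVP, in electronic energy in the gas phase, lowers the barrier, counted from the reactant at its lowest located minimum, by 1.1 kcal/mol. Taking the next one along the board, going from B3LYP-D3(BJ)/def2-SVP to M06-2X/6-31G(d)//B3LYP-D3(BJ)/def2-SVP, in electronic energy in the gas phase, moves the barrier, counted from the reactant at its lowest located minimum, by 0.1 kcal/mol, which counts as about the same. The third comparison is of the same kind: going from B3LYP-D3(BJ)/def2-SVP to PBE0-D3(BJ)/def2-TZVP//B3LYP-D3(BJ)/def2-SVP, in electronic energy in the gas phase, lowers the barrier, counted from the reactant at its lowest located minimum, by 1.8 kcal/mol.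

All of these belong to one saddle point, with the same atoms in the same places. That leaves one thing for the board: where does the step lead once the ring has closed? The path ends with a reaction energy in electronic energy between the minima at the two ends of the path at B3LYP-D3(BJ)/def2-SVP in the gas phase that comes to -43.9 kcal/mol. The same path has a reaction energy in electronic energy between the minima at the two ends of the path at ωB97M-V/def2-TZVP//B3LYP-D3(BJ)/def2-SVP in the gas phase that comes to -53.2 kcal/mol.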